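`c1csc([C:6]#[N+:4][O-:9])c1.C/[CH:5]=[CH:8]/Br`

I start with the ring in which the bonds change: five atoms, C6, N4, O9, C8 and C5, closed up on the right of this drawing: `c1csc([C:6]#[N+:4][O-:9])c1.C/[CH:5]=[CH:8]/Br>>C[C@H:5]1[C:6](c2cccs2)=[N:4][O:9][C@@H:8]1Br`. The step drawn here, read from left to right, is a 1,3-dipolar cycloaddition of a nitrile oxide to an alkene. Partner A is `[O-:9][N+:4]#[C:6]c1cccs1`, which bears N4, C6 and O9, and partner B is `C/[CH:5]=[CH:8]/Br`, which bears C5 and C8.

I read the substituents next. C6 carries the sulfur ring. C5 carries the methyl group. C8 carries the bromine. Two bonds form: C6-C5 and O9-C8. C5-C8 drops to a single bond. C6-N4 is drawn triple on the left and double on the right. Each new bond joins an end of partner A to an end of partner B. How far apart do those ends stand at the transition state?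

I go there now. The optimised structure has C6-C5 at 2.16 Å and O9-C8 at 2.34 Å at the transition state. The finished ring has C6-C5 measuring 1.52 Å at the product end of the path and O9-C8 measuring 1.39 Å.

Now the bond orders. Bond orders are Wiberg bond orders in the IAO basis and charges are IAO charges, at B3LYP-D3(BJ)/def2-SVP. How far has each new bond come? The saddle point holds a bond order of 0.32 for C6-C5 at the transition state and a bond order of 0.22 for O9-C8. C6-C5 has made 33% of its change in bond order, and O9-C8 has made 22% of its change in bond order. Does one of them run ahead? Along the path O9-C8 lags behind C6-C5. What about the bonds already there? I find a bond order of 2.00 for C6-N4 at the transition state, a bond order of 1.59 for C5-C8 and a bond order of 1.41 for O9-N4. Where on the path am I? The saddle point is early, and the path has a single stage.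

I turn to energy. Unless the sentence names something else, read every energy as electronic energy at B3LYP-D3(BJ)/def2-TZVP on geometries from B3LYP-D3(BJ)/def2-SVP in the gas phase and every barrier as measured from the complex of the two partners. Which pair of frontier orbitals stands closer? The gap from the HOMO of partner A to the LUMO of partner B at B3LYP-D3(BJ)/def2-SVP, 6.3 eV, is larger than the gap from the HOMO of partner B to the LUMO of partner A at B3LYP-D3(BJ)/def2-SVP, 5.0 eV. How high is the climb? The calculation gives a barrier that comes to 19.5 kcal/mol above the complex of the two partners, in electronic energy at B3LYP-D3(BJ)/def2-TZVP//B3LYP-D3(BJ)/def2-SVP in the gas phase. What does it cost to bend each partner into shape? The electronic distortion energy of partner B at B3LYP-D3(BJ)/def2-SVP in the gas phase, 6.2 kcal/mol, is smaller than that of partner A, 21.1 kcal/mol. I write down the whole balance. The 21.1 kcal/mol of electronic energy to distort partner A, the 6.2 kcal/mol of electronic energy to distort partner B and the electronic interaction energy of -16.2 kcal/mol between them add up to the barrier of 11.1 kcal/mol in electronic energy above the separated molecules at B3LYP-D3(BJ)/def2-SVP in the gas phase. Where does the step end? I land at a reaction energy of -35.8 kcal/mol between the minima at the two ends of the path, in electronic energy at B3LYP-D3(BJ)/def2-TZVP//B3LYP-D3(BJ)/def2-SVP in the gas phase. B3LYP-D3(BJ)/def2-TZVP puts this step's reaction energy too high: on the same geometries ωB97M-V/def2-TZVP gives -46.8 kcal/mol. ωB97M-V/def2-TZVP also gives this step a barrier of 21.1 kcal/mol above the complex of the two partners, though it may overshoot there.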